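`CC(=O)OC[C:5](=[CH2:6])[CH2:4][S:9][C:7]#[N:3]`

The ester group is joined through a methylene to C5, the central carbon of the allylic unit. On one side of C5 stands C4, which carries the sulfur S9. On the other side stands C6, the methylene end of the double bond. S9 in turn bears the cyano group, made up of C7 and N3. The step as drawn is `CC(=O)OC[C:5](=[CH2:6])[CH2:4][S:9][C:7]#[N:3]>>CC(=O)OC[C:5]([CH2:6][N:3]=[C:7]=[S:9])=[CH2:4]`. The step drawn here, read from left to right, is a [3,3]-sigmatropic rearrangement of an allylic cyanate or thiocyanate to an isocyanate or isothiocyanate. Read from the two structures, N3-C6 forms and S9-C4 breaks. C5-C6 drops to a single bond, N3-C7 drops to a double bond, C4-C5 rises to a double bond, and C7-S9 rises to a double bond. At the transition state the reacting atoms form a ring of six atoms.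

From these structures one would expect a barrier governed by a weak, long sulfur-carbon bond. The forecaster reasoned that the nitrogen lone pair of the cyano group would be an adequate nucleophile toward the allyl terminus. It reasoned that the ester-bearing side chain on C5 would do little either way. The forecaster assumed a barrier like that of a plain allyl thiocyanate. The forecaster expected the isothiocyanate to be the more stable connectivity, with a carbon-nitrogen single bond traded for the sulfur-carbon one. The step should then run downhill, with the side chain as a spectator.

Here the level is ωB97M-V/def2-TZVP//B3LYP-D3(BJ)/def2-SVP in the gas phase, energies are told in electronic energy and a barrier is measured from the reactant at its lowest located minimum, save where something else is named. The calculation finds a barrier of 26.8 kcal/mol above the reactant at its lowest located minimum, in electronic energy at ωB97M-V/def2-TZVP//B3LYP-D3(BJ)/def2-SVP in the gas phase. The blind forecast of 26.0 kcal/mol for the barrier in electronic energy above the reactant at its lowest located minimum at ωB97M-V/def2-TZVP//B3LYP-D3(BJ)/def2-SVP in the gas phase was 0.8 kcal/mol too low, which counts as a hit.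

Zero-point energy is the vibrational energy that a molecule keeps even in its lowest vibrational state. With that term the step has a barrier of 26.6 kcal/mol above the reactant at its lowest located minimum, in electronic energy with zero-point energy at ωB97M-V/def2-TZVP//B3LYP-D3(BJ)/def2-SVP in the gas phase. Enthalpy comes next, with a barrier of 26.0 kcal/mol above the reactant at its lowest located minimum, in enthalpy at ωB97M-V/def2-TZVP//B3LYP-D3(BJ)/def2-SVP in the gas phase. The step to free energy brings a barrier of 27.6 kcal/mol above the reactant at its lowest located minimum, in free energy (harmonic, 1 atm) at ωB97M-V/def2-TZVP//B3LYP-D3(BJ)/def2-SVP in the gas phase. Moving to the other standard state gives a barrier of 27.6 kcal/mol above the reactant at its lowest located minimum, in free energy (harmonic, 1 M) at ωB97M-V/def2-TZVP//B3LYP-D3(BJ)/def2-SVP in the gas phase. The treatment of the low modes yields a barrier of 27.3 kcal/mol above the reactant at its lowest located minimum, in free energy (low modes after Grimme, 1 atm) at ωB97M-V/def2-TZVP//B3LYP-D3(BJ)/def2-SVP in the gas phase. Its counterpart in the other standard state is a barrier of 27.3 kcal/mol above the reactant at its lowest located minimum, in free energy (low modes after Grimme, 1 M) at ωB97M-V/def2-TZVP//B3LYP-D3(BJ)/def2-SVP in the gas phase.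

The count has a second starting point, with a barrier of 26.3 kcal/mol above the minimum at the reactant end of the path, in electronic energy at ωB97M-V/def2-TZVP//B3LYP-D3(BJ)/def2-SVP in the gas phase.

The step leads to `C=C(CN=C=S)COC(C)=O`. The path ends with a reaction energy that comes to -4.2 kcal/mol between the minima at the two ends of the path, in electronic energy at ωB97M-V/def2-TZVP//B3LYP-D3(BJ)/def2-SVP in the gas phase. The same path shows a reaction energy that comes to -12.0 kcal/mol between the minima at the two ends of the path, in electronic energy at B3LYP-D3(BJ)/def2-SVP in the gas phase. The step has a reaction energy that comes to -3.7 kcal/mol between the reactant and the product, each at its lowest located minimum, in electronic energy at ωB97M-V/def2-TZVP//B3LYP-D3(BJ)/def2-SVP in the gas phase. The blind forecast of -12.0 kcal/mol for the reaction energy in electronic energy between the reactant and the product, each at its lowest located minimum at ωB97M-V/def2-TZVP//B3LYP-D3(BJ)/def2-SVP in the gas phase was 8.3 kcal/mol too low.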